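What can I read off this step from its structures, and what margin do I keep when I carry its numbers to a further step of the same class?

Start with the drawing and the groups at the reacting atoms: `CO[CH:6]=[CH2:7].Clc1ccc([C:1](=[O:3])[O:9][OH:8])cc1>>CO[C@H:6]1[CH2:7][O:8]1.Clc1ccc([C:1]([OH:3])=[O:9])cc1`. As drawn, from left to right, this step is an epoxidation of an alkene by a peracid (the Prilezhaev reaction).

The alkene is methyl vinyl ether, `[CH2:7]=[CH:6]OC`. Its C6 bears a methoxy group and one hydrogen, and its C7 is a methylene end with two hydrogens. The peracid is `[O:3]=[C:1]([O:9][OH:8])c1ccc(Cl)cc1`, with chlorine para to the ring position that bears C1. C1 carries O3 as a carbonyl oxygen and is also joined to O9. O9 is joined to O8, and O8 bears the hydrogen H8.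

The right side also holds two molecules. One is the epoxide `CO[C@H]1CO1`, a three-membered ring of two carbons and one oxygen, with the methoxy group on a ring carbon. The other is the carboxylic acid `O=C(O)c1ccc(Cl)cc1`.

Now take the atoms one at a time. O8-O9 breaks, and O8 passes to the alkene carbons: C6-O8 and C7-O8 are new bonds. C7-C6 drops to a single bond. H8 leaves O8 and passes to O3: O8-H8 breaks, and H8-O3 is a new bond. C1-O3 drops to a single bond, and O9-C1 rises to a double bond. O9 is the carbonyl oxygen of the acid, and O3 is its hydroxyl oxygen. C6 bears both the methoxy oxygen and O8, and it is drawn with a defined configuration.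

The comparison is of electronic energies in the gas phase; a reaction energy is the difference between the separate, relaxed molecules of the two sides; only the level of the energy changes: the geometries are those of B3LYP-D3(BJ)/def2-SVP. This step's reaction energy reads -53.0 kcal/mol at M06-2X/def2-TZVP and -50.0 kcal/mol at ωB97M-V/def2-TZVP; the shift is +3.0 kcal/mol. Over 503 counted steps of this class, the median shift is +3.1 kcal/mol, with eight of ten between +2.5 kcal/mol and +3.8 kcal/mol; this step, one of those counted, lies inside that span. With a further step of this class in hand, the estimate of the reaction energy at ωB97M-V/def2-TZVP is the value at M06-2X/def2-TZVP plus 3.1 kcal/mol, allowing 0.7 kcal/mol, that span's farthest reach from its median; the margin tells how well the one level can stand in for the other in this class, not how accurate either is. On this step: -53.0 kcal/mol plus 3.1 kcal/mol gives -49.9 kcal/mol; at ωB97M-V/def2-TZVP the calculation gives -50.0 kcal/mol, a gap of 0.1 kcal/mol, inside the margin.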